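`CC(=O)[N:4]=[S@@:1](C(F)(F)F)[CH2:8][CH:6]=[CH2:3]`

A: Start with sulfur. S1 carries the trifluoromethyl group, the allyl chain through its methylene end C8, and a double bond to N4, and N4 bears the acetyl group. C6 is the middle carbon of the allyl chain and C3 is its terminal methylene end.

B: Show me the step as drawn.

A: Here is the labelled reaction: `CC(=O)[N:4]=[S@@:1](C(F)(F)F)[CH2:8][CH:6]=[CH2:3]>>CC(=O)[N:4]([CH2:3][CH:6]=[CH2:8])[S:1]C(F)(F)F`. The step drawn here, read from left to right, is a [2,3] rearrangement of an allyl sulfilimine to an N-allyl sulfenamide.

B: Which bonds change?

A: C3-N4 forms and C8-S1 breaks. C6-C8 rises to a double bond, and C3-C6 and S1-N4 each drop to a single bond.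

B: What did the forecaster make of these structures?

A: The forecaster reasoned that no intermediate would lie on this path, so the step should run in a single stage. It reasoned that the trifluoromethyl group would weaken C8-S1, so that bond should stretch first and C3-N4 should close more slowly. The forecaster argued that a strong carbon-nitrogen bond would replace a weak carbon-sulfur bond. The step should then be strongly exothermic, with its transition state early. It concluded that the weakened bond and the favourable energy balance would keep the barrier down.

B: On what footing do the numbers stand?

A: What follows is electronic energy at B3LYP-D3(BJ)/def2-SVP in the gas phase wherever nothing else is named, with each barrier counted from the minimum at the reactant end of the path. Bond orders are Wiberg bond orders in the IAO basis and charges are IAO charges.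

B: Where do C3-N4 and C8-S1 stand near the start of the stretch?

A: At 1% of the stretch of the path in which the bonds change the electronic energy at B3LYP-D3(BJ)/def2-SVP in the gas phase is 2.4 kcal/mol above the minimum at the reactant end of the path, with C3-N4 at 2.83 Å (bond order 0.04), C8-S1 at 1.99 Å (0.74).

B: Where does the transition state lie?

A: The transition state lies at 44% of the stretch of the path in which the bonds change. The blind forecast that the transition state would be early holds: judged by how far the bond changes have come, the transition state is early.

B: What is the sequence of the two bonds?

A: The forecast that C8-S1 would change before C3-N4 along the path holds: along the path C3-N4 lags behind C8-S1. C8-S1 is half changed at 38% of the stretch of the path in which the bonds change, and C3-N4 is half changed at 67% of that stretch.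

B: How many stages does the path have?

A: The blind forecast that the path would run in one stage holds: the path has a single stage.

B: How high is the climb?

A: The calculation arrives at a barrier in electronic energy above the minimum at the reactant end of the path at ωB97M-V/def2-TZVP//B3LYP-D3(BJ)/def2-SVP in the gas phase that comes to 16.6 kcal/mol. Beside it stands a barrier in electronic energy above the minimum at the reactant end of the path at B3LYP-D3(BJ)/def2-SVP in the gas phase that comes to 7.2 kcal/mol. The blind forecast of 20.0 kcal/mol for the barrier in electronic energy above the minimum at the reactant end of the path at B3LYP-D3(BJ)/def2-SVP in the gas phase came out 12.8 kcal/mol too high.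

B: Past the transition state, where do C3-N4 and C8-S1 stand?

A: At 50% of the stretch of the path in which the bonds change the electronic energy at B3LYP-D3(BJ)/def2-SVP in the gas phase is 7.0 kcal/mol above the minimum at the reactant end of the path, with C3-N4 at 2.31 Å (bond order 0.29), C8-S1 at 2.52 Å (0.30). At 50% of that stretch the path is not yet at its end: the energy there lies 39.7 kcal/mol above the minimum at the product end of the path. The step has a -32.7 kcal/mol reaction energy in electronic energy between the minima at the two ends of the path at B3LYP-D3(BJ)/def2-SVP in the gas phase. A basis as small as def2-SVP describes oxidised sulfur poorly. On the same geometries the more reliable ωB97M-V/def2-TZVP gives this step a reaction energy of -26.5 kcal/mol.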